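`C[N+:3](=[CH2:8])[N-:1]C(=O)c1ccccc1.C[C:7]#[CH:2]>>C[N:3]1[CH2:8][CH:2]=[C:7](C)[N:1]1C(=O)c1ccccc1`

`C[N+:3](=[CH2:8])[N-:1]C(=O)c1ccccc1.FC(F)(F)[C:7]#[CH:2]>>C[N:3]1[CH2:8][CH:2]=[C:7](C(F)(F)F)[N:1]1C(=O)c1ccccc1`

The pair shown is made of two reactions of a single class: each time, from left to right as drawn, a 1,3-dipolar cycloaddition of an azomethine imine to an alkyne.

Both reactions start from one and the same azomethine imine, `C[N+:3](=[CH2:8])[N-:1]C(=O)c1ccccc1`. Its reacting chain runs from a methylene end, C8, double-bonded to N3, on to N1. N3 carries a methyl group and the formal positive charge; N1 carries a benzoyl group and the formal negative charge. The other molecule on the left-hand side is a terminal alkyne, with C2 as its end carbon, bearing hydrogen, and C7 as its inner carbon: `C#CC` in the methyl member and `C#CC(F)(F)F` in the trifluoromethyl member.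

The right-hand side of each reaction holds one molecule, a five-membered ring with two nitrogens side by side. That is `C[C:7]1=[CH:2][CH2:8][N:3](C)[N:1]1C(=O)c1ccccc1` in the methyl member and `C[N:3]1[CH2:8][CH:2]=[C:7](C(F)(F)F)[N:1]1C(=O)c1ccccc1` in the trifluoromethyl member. Two bonds form, C8-C2 and N1-C7. C8-N3 drops to a single bond, and C2-C7, a triple bond on the left-hand side, is a double bond on the right-hand side. The formal charges on N1 and N3 are gone.

The one group that is changed is the substituent on C7: a methyl group in the methyl member, a trifluoromethyl group in the trifluoromethyl member. On the left-hand side it sits directly on C7, an alkyne carbon whose bonds change. On the right-hand side it sits on that same atom, now a ring carbon bonded to N1.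

Both reaction energies are defined alike: the difference between the separate, relaxed molecules of the two sides, with the left-hand side subtracted; only the kind of energy changes; level and medium stay B3LYP-D3(BJ)/def2-SVP and the gas phase; lower means further towards the negative; at 1.0 kcal/mol or less apart, two reaction energies are too close to call; the structures of reactants and products were optimised once, at B3LYP-D3(BJ)/def2-SVP, and their harmonic frequencies come from that level too; a molecule's zero-point-corrected energy takes in, beside the electronic energy, the energy that its harmonic vibrations keep at absolute zero.

In electronic energy the reaction energy of the methyl member is -60.0 kcal/mol and that of the trifluoromethyl member -62.5 kcal/mol; the difference comes to 2.5 kcal/mol, and the lower value belongs to the trifluoromethyl member.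

Taken in the zero-point-corrected energy, the reaction energy is -55.4 kcal/mol in the methyl member's case and -58.6 kcal/mol in the trifluoromethyl member's; the difference comes to 3.2 kcal/mol, and the lower value belongs to the trifluoromethyl member.

The trifluoromethyl member's reaction energy less the methyl member's equals the energy of an exchange on paper, in which the trifluoromethyl member's reaction runs forwards and the methyl member's backwards.

The step from electronic energy to the zero-point-corrected energy changes the reaction energy of the methyl member by +4.6 kcal/mol and that of the trifluoromethyl member by +3.9 kcal/mol; the difference between the two changes by 0.7 kcal/mol, from -2.5 kcal/mol to -3.2 kcal/mol.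

In this class, where 263 pairs of 257 reactions are counted, a pair's difference changes by a median of 0.1 kcal/mol, against 4.4 kcal/mol for a reaction energy alone, both as sizes; in eight pairs out of ten the change is 0.3 kcal/mol or less; ranking is possible in electronic energy for 197 pairs: in the zero-point-corrected energy the ranking comes out the same in 194, opposite in none, too close to call in 3; this pair was itself counted for the class.

For one more pair from the class, the difference in electronic energy is kept as the estimate in the zero-point-corrected energy, with 0.3 kcal/mol either way covering eight cases out of ten; in 194 of the 197 ranked pairs the lower member stays the same; one reaction energy alone shifts by 4.4 kcal/mol in the median, at least double the 0.1 kcal/mol of a difference; the 0.3 kcal/mol reflects how the differences scatter, not how accurate the harmonic treatment is.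

This pair's own difference changes by 0.7 kcal/mol between the two settings, outside the rule's 0.3 kcal/mol; the ranking is the same both times: the trifluoromethyl member lies lower in electronic energy and in the zero-point-corrected energy.

How often such an estimate holds was counted on some computed cases of the class; for further cases it may hold less often.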